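In `C1[CH2:5][C:3]1([C:2]#[N:1])[OH:7]` the carbon C3 belongs to a three-membered carbon ring and carries two further groups: the hydroxyl oxygen O7 and the cyano group, whose carbon C2 is triply bonded to the nitrogen N1. C5 is one of the two methylene carbons of that ring and is bonded directly to C3. The product `C1[CH2:5][N:1]=[C:2]=[C:3]1[OH:7]` is a five-membered ring in which C5 is attached to N1, while N1, C2 and C3 make up a chain of two cumulated double bonds and O7 remains on C3. Two bonds must change as drawn. C3-C5 breaks, which opens the small ring. C5-N1 forms, which closes the new one. The reacting atoms C5, C3, C2 and N1 make up a ring of four atoms at the transition state, so the methylene carbon migrates from one end of a three-atom chain to the other.

From the structures alone, the forecaster reasoned that the hydroxyl oxygen could push electron density toward C3 as the ring bond stretches. It reasoned that the cyano group could take up density at the same moment, and that opening the small ring should help the cleavage along. Closure onto nitrogen was expected to demand a large reorganization of the cyano group. The forecaster concluded that cleavage would run ahead of closure. It expected the transition state to lie in the closing motion, late on the path. It also pictured a cleavage stage followed by a closure stage, which would give two stages with no intermediate between them. The forecaster held that such a shift should cost a good deal of energy, and it guessed a barrier on that reasoning.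

Two conventions are needed to follow the path: bond orders are Wiberg bond orders in the IAO basis and charges are IAO charges, and unless something else is named, an energy here is an electronic energy at B3LYP-D3(BJ)/def2-SVP in the gas phase, and a barrier is counted from the minimum at the reactant end of the path. The place to look at the reactant end is the ring bond at C3 and the gap between the methylene carbon and the nitrogen: 2% into the stretch of the path in which the bonds change, the electronic energy at B3LYP-D3(BJ)/def2-SVP in the gas phase stands at 69.8 kcal/mol above the minimum at the reactant end of the path; C5-N1 is 2.42 Å long (bond order 0.04), C3-C5 is 1.66 Å long (0.81). The next thing to examine is the same pair of contacts near the middle of the stretch, where each bond order can be set beside the other: 51% into that stretch the energy stands at 79.8 kcal/mol; C5-N1 is 2.11 Å long (bond order 0.46), C3-C5 is 2.13 Å long (0.25).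

Where does the top of the path lie between these positions? The calculation finds that the transition state comes at 35% of the stretch of the path in which the bonds change. For the height of that point the calculation gives a barrier of 81.1 kcal/mol in electronic energy above the minimum at the reactant end of the path at B3LYP-D3(BJ)/def2-SVP in the gas phase. A single-point energy on the same geometries gives a barrier of 84.7 kcal/mol in electronic energy above the minimum at the reactant end of the path at ωB97M-V/def2-TZVP//B3LYP-D3(BJ)/def2-SVP in the gas phase. On the height, the blind forecast of 56.0 kcal/mol for the barrier in electronic energy above the minimum at the reactant end of the path at B3LYP-D3(BJ)/def2-SVP in the gas phase came out 25.1 kcal/mol too low.

Do the two bonds change one after the other? On the sequence, the blind forecast that C3-C5 would change before C5-N1 along the path holds: along the path C3-C5 changes before C5-N1. On the place of the saddle point, the forecast that the transition state would be late does not hold: judged by how far the bond changes have come, the transition state is central. On the profile as a whole, the forecast that the path would run in two stages does not hold: the path runs in one stage.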